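Which bonds have to be made and broken in `Clc1ccccc1[N:6]=[N+:8]=[N-:7].C[C:3](C)=[CH2:1]>>C[C:3]1(C)[N:6](c2ccccc2Cl)[N:8]=[N:7][CH2:1]1`, and what does the calculation give for its barrier?

As drawn, from left to right, this step is a 1,3-dipolar cycloaddition of an azide to an alkene. Two bonds form, N6-C3 and N7-C1. N6-N8 drops to a single bond, and C3-C1 drops to a single bond; the drawing has no bond that breaks. Now the two molecules. The azide is a chain of three nitrogens: N6 carries the benzene ring, N8 in the middle has the formal positive charge, and N7 at the end has the formal negative charge. The benzene ring bears a chlorine on the carbon next to the one bonded to N6. The alkene has a methylene end, C1, doubly bonded to C3, which bears two methyl groups. The product has a five-membered ring of N6, N8, N7, C1 and C3, with its double bond between N7 and N8 and no formal charges. In that ring the carbon bearing the two methyl groups, C3, is the neighbour of N6, the nitrogen bearing the benzene ring, and the methylene carbon C1 is the neighbour of N7.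

The zero of every barrier is the separated molecules; nothing was optimised in a solvent model: the gas-phase geometries are kept, and the energy in such a model is computed on them as they are; the barriers told here are electronic energies, all at B3LYP-D3(BJ)/def2-SVP. In a conductor-like polarizable continuum model of acetonitrile this step's barrier is 11.8 kcal/mol; in the SMD (solvation model based on density) continuum model of acetonitrile it is 10.7 kcal/mol: the change of model shifts the barrier by -1.1 kcal/mol. In the class as counted, 647 steps, the barrier shifts by a median of -1.4 kcal/mol, in eight of ten steps by -1.7 kcal/mol to -1.0 kcal/mol; this step, itself counted, lies within that span. Should a further step of the class come up, take 1.4 kcal/mol off the value in the conductor-like model of acetonitrile, and the result estimates that step's barrier in the SMD model of acetonitrile; that estimate has a margin of 0.4 kcal/mol, the span's greatest distance from the median; what the margin covers is the shift's spread among the counted steps, not a model's error. Worked through for this step, 11.8 kcal/mol less 1.4 kcal/mol equals 10.4 kcal/mol; in the SMD model of acetonitrile the calculation finds 10.7 kcal/mol; the two lie 0.3 kcal/mol apart, inside the margin; had nothing been taken off, 1.1 kcal/mol would lie between the two.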